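Start with the groups as drawn. In `O[CH:5]=[O:8]`, C5 is the formyl carbon: it carries a hydroxyl group and is double-bonded to O8. In `O=[C:7]1[O:9][CH:10]1[OH:3]`, a three-membered ring is made up of C7, O9 and C10. C7 is the ring carbonyl carbon, O9 is the ring oxygen, and C10 carries the hydroxyl group O3-H3.

The product is `O=[C:7]([O:9][CH:10]=[O:3])[CH:5](O)[OH:8]`. Reading across, C5-C7 forms and joins the two molecules. C7-C10 breaks, so the small ring opens while O9 stays attached to both carbons. The hydrogen changes owner: O3-H3 breaks and O8-H3 forms. C10-O3 rises to a double bond, which leaves C10 as a formyl group on O9. C5-O8 drops to a single bond, and C5 ends up with two hydroxyl groups. At the saddle point, six of the seven named atoms lie in a ring, and one of the changing bonds sits outside it.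

For a chemist who wants to quote a barrier, the open questions are practical ones. How high is the climb to this saddle point? What does each of the other levels give for it? A convention is needed before any energy: unless something else is named, an energy here is an electronic energy at B3LYP-D3(BJ)/def2-SVP in the gas phase, and a barrier is counted from the separated molecules.

Taken one after another, on the geometries optimised at B3LYP-D3(BJ)/def2-SVP, the saddle point's and those of the minima on both sides, the barrier in electronic energy above the separated molecules in the gas phase comes to 32.8 kcal/mol at B3LYP-D3(BJ)/def2-SVP, 37.6 kcal/mol at B3LYP/def2-SVP, 37.4 kcal/mol at M06-2X/def2-TZVP and 39.3 kcal/mol at ωB97M-V/def2-TZVP.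

Next come the differences against the level of the geometry, in the same order. With the same basis set, in electronic energy in the gas phase, the change from B3LYP-D3(BJ)/def2-SVP to B3LYP/def2-SVP//B3LYP-D3(BJ)/def2-SVP raises the barrier, counted from the separated molecules, by 4.8 kcal/mol. For the next level, in electronic energy in the gas phase, the change from B3LYP-D3(BJ)/def2-SVP to M06-2X/def2-TZVP//B3LYP-D3(BJ)/def2-SVP raises the barrier, counted from the separated molecules, by 4.6 kcal/mol. For the remaining level, in electronic energy in the gas phase, the change from B3LYP-D3(BJ)/def2-SVP to ωB97M-V/def2-TZVP//B3LYP-D3(BJ)/def2-SVP raises the barrier, counted from the separated molecules, by 6.5 kcal/mol.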